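In `Br[C:8]([CH:5]=[CH2:7])=[CH2:2].COC[CH:6]=[S:9]>>COC[C@H:6]1[CH2:7][CH:5]=[C:8](Br)[CH2:2][S:9]1`, which bonds have to be made and broken, and what should I allow for on the barrier of a step like this one?

Two bonds have to be made, C7-C6 and C2-S9, and no bond is lost outright. As drawn, from left to right, this step is a hetero-Diels-Alder reaction of a diene with a thiocarbonyl compound. The diene is `[CH2:7]=[CH:5][C:8](=[CH2:2])Br`, a four-carbon chain with methylene ends at C2 and C7, and with C5 and C8 as its inner carbons. C8 bears the bromine, and C5 bears a hydrogen. The partner `COC[CH:6]=[S:9]` is a thioaldehyde: C6 carries the double bond to sulfur S9, one hydrogen and the methoxymethyl group. Across the diene, C7-C5 drops to a single bond, C8-C2 drops to a single bond, and C5-C8 rises to a double bond. C6-S9 drops to a single bond. At the saddle point the reacting atoms form a ring of six atoms, in the exo arrangement with methoxymethyl as the reference group. New in the product `COC[C@H:6]1[CH2:7][CH:5]=[C:8](Br)[CH2:2][S:9]1` is a six-membered ring of sulfur and five carbons, and C6 is now a stereocentre.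

Both barriers are electronic energies in the gas phase, counted from the separated molecules, on geometries from B3LYP-D3(BJ)/def2-SVP. From M06-2X/def2-TZVP to ωB97M-V/def2-TZVP this step's barrier goes from 8.8 kcal/mol to 9.8 kcal/mol: by +1.0 kcal/mol. In its class the 148 steps computed alike have a median move of +0.6 kcal/mol; eight of ten moves range from -0.5 kcal/mol to +1.2 kcal/mol: this step lies inside that span. The steps scatter around the class's median move, +0.6 kcal/mol, by more than its size, so mind the allowance first; for a next step of this class computed alike, add the class's median to its barrier at M06-2X/def2-TZVP and allow 1.1 kcal/mol either way for the barrier at ωB97M-V/def2-TZVP: for eight of ten or more of the counted steps the allowance was enough. By themselves this step's two barriers differ by 1.0 kcal/mol; the sum with the median is 9.4 kcal/mol, 0.4 kcal/mol the distance left: within the allowance. This step does not belong to the 148 steps counted.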